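I start with the drawing. `N#C[C@@H:3]1[O:9][CH2:8][CH2:6]1` is a ring of four atoms: C3, O9, C8 and C6. C3 carries the cyano group and one hydrogen. O9 sits between C3 and C8. C8 and C6 are plain methylene groups, joined to each other, and C6 closes the ring back to C3.

Now the products. I see `[CH2:8]=[CH2:6]` and `N#C[CH:3]=[O:9]`. C8 and C6 leave as one fragment. C3 and O9 leave as the other, with the cyano group still on C3.

So I can name the changes. C3-C6 breaks. C8-O9 breaks. C6-C8 rises to a double bond. C3-O9 rises to a double bond. Two bonds break, and no bond forms. I commit to that and go on.

At the saddle point the reacting atoms form a ring of four atoms. The saddle point and the minima on both sides of it were optimised at B3LYP-D3(BJ)/def2-SVP. Every other level is a single point on those geometries.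

Next I need an energy, and a convention for it: unless something else is named, an energy here is an electronic energy at B3LYP-D3(BJ)/def2-SVP in the gas phase, and a barrier is counted from the minimum at the reactant end of the path.

What is open? How high is the barrier of this cleavage? How does the number differ when I go to another level? And what is the reaction energy at each?

I take the shifts ahead of the barriers. I begin with the level that keeps the basis set of the geometry. Set against B3LYP-D3(BJ)/def2-SVP, B3LYP/def2-SVP//B3LYP-D3(BJ)/def2-SVP moves the barrier, counted from the minimum at the reactant end of the path, by 0.3 kcal/mol, which counts as about the same, both in electronic energy in the gas phase.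

Now a level with another basis set. Set against B3LYP-D3(BJ)/def2-SVP, M06-2X/def2-TZVP//B3LYP-D3(BJ)/def2-SVP raises the barrier, counted from the minimum at the reactant end of the path, by 4.8 kcal/mol, both in electronic energy in the gas phase.

One level remains, on that same basis set. Set against B3LYP-D3(BJ)/def2-SVP, ωB97M-V/def2-TZVP//B3LYP-D3(BJ)/def2-SVP raises the barrier, counted from the minimum at the reactant end of the path, by 2.9 kcal/mol, both in electronic energy in the gas phase.

Now the barriers themselves, in the same order of levels. For the cleavage of this ring, on the geometries optimised at B3LYP-D3(BJ)/def2-SVP, the saddle point's and those of the minima on both sides, the barrier in electronic energy above the minimum at the reactant end of the path in the gas phase comes to 66.0 kcal/mol at B3LYP-D3(BJ)/def2-SVP, 66.3 kcal/mol at B3LYP/def2-SVP, 70.8 kcal/mol at M06-2X/def2-TZVP and 68.9 kcal/mol at ωB97M-V/def2-TZVP.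

The reaction energies get their own turn. I go through the levels in the same order again. At the geometry's own level the calculation finds a 10.3 kcal/mol reaction energy in electronic energy between the minima at the two ends of the path at B3LYP-D3(BJ)/def2-SVP in the gas phase. The next single point yields a 9.7 kcal/mol reaction energy in electronic energy between the minima at the two ends of the path at B3LYP/def2-SVP//B3LYP-D3(BJ)/def2-SVP in the gas phase. Then comes a 13.3 kcal/mol reaction energy in electronic energy between the minima at the two ends of the path at M06-2X/def2-TZVP//B3LYP-D3(BJ)/def2-SVP in the gas phase. The remaining entry is a 12.9 kcal/mol reaction energy in electronic energy between the minima at the two ends of the path at ωB97M-V/def2-TZVP//B3LYP-D3(BJ)/def2-SVP in the gas phase.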